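The azide `CC[N:3]=[N+:7]=[N-:4]` carries an ethyl group on N3, while N7 in the middle of the chain and N4 at its end bear no group. The alkyne `CCCC[C:2]#[CH:8]` carries a butyl group on C2, and the other carbon of the triple bond, C8, bears a hydrogen. N3 and N4 are the two ends of the azide, and C2 and C8 are the two ends of the triple bond.

Which atoms can bond to which? Each end of the azide has to reach one alkyne carbon, and there are two ways to pair them. One is the substituted carbon at terminal nitrogen path, `CC[N:3]=[N+:7]=[N-:4].CCCC[C:2]#[CH:8]>>CCCC[c:2]1[n:4][n:7][n:3](CC)[cH:8]1`, in which N3-C8 forms and N4-C2 forms, giving `CCCCc1cn(CC)nn1`. The other is the substituted carbon at substituted nitrogen path, `CC[N:3]=[N+:7]=[N-:4].CCCC[C:2]#[CH:8]>>CCCC[c:2]1[n:3](CC)[n:7][n:4][cH:8]1`, in which N3-C2 forms and N4-C8 forms, giving `CCCC[c:2]1[cH:8][n:4][n:7][n:3]1CC`. Both products hold a five-membered ring with N3, N7 and N4 in a row. The ethyl-bearing N3 is bonded to C8 in the product of the one path and to the butyl-bearing C2 in the product of the other.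

Which pairing should have the lower barrier? The forecaster reasoned that bonding N3 to C2 would force the ethyl and butyl groups close to each other. That closeness should add slightly to the barrier of that path. On the other pairing the two chains would stay apart. The forecaster mistook N4 for the more nucleophilic end, which in an azide is the substituted nitrogen, here N3, and argued that C2 would be the slightly more electron-poor alkyne carbon. On the forecaster's premises, pairing N4 with C2 should then be the better electronic match. The forecaster expected that the substituted carbon at terminal nitrogen path would have the lower barrier.

Unless the sentence names something else, read every energy as electronic energy at ωB97M-V/def2-TZVP on geometries from B3LYP-D3(BJ)/def2-SVP in the gas phase and every barrier as measured from the separated molecules. On the two barriers, the blind forecast that the substituted carbon at terminal nitrogen path would have the lower barrier does not hold: the barrier in electronic energy above the separated molecules at ωB97M-V/def2-TZVP//B3LYP-D3(BJ)/def2-SVP in the gas phase on the substituted carbon at substituted nitrogen path, 19.8 kcal/mol, and that on the substituted carbon at terminal nitrogen path, 20.2 kcal/mol, are about the same.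

Set side by side, the barrier in electronic energy above the separated molecules at ωB97M-V/def2-TZVP//B3LYP-D3(BJ)/def2-SVP in the gas phase of the substituted carbon at terminal nitrogen path and that of the substituted carbon at substituted nitrogen path lie 0.4 kcal/mol apart, which counts as about the same. The substituted carbon at substituted nitrogen path and the substituted carbon at terminal nitrogen path lie too close to name a winner.

What do the two saddle points look like? Each holds a ring of five reacting atoms. Charges are IAO charges and bond orders are Wiberg bond orders in the IAO basis, at B3LYP-D3(BJ)/def2-SVP. In the calculation, the transition state is early in both paths.

Does one new bond lead the other at either saddle point? At the transition state of the substituted carbon at terminal nitrogen path, N3-C8 and N4-C2 are about equally far along, and at the transition state of the substituted carbon at substituted nitrogen path, N4-C8 and N3-C2 are about equally far along. Across the pair, the two paths are about the same in the mean share of their change in bond order that the two forming bonds have made, the charge on N3, the charge on N4 and the synchronicity, all at the transition state.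

Now the two alkyne carbons at these transition states. The substituted carbon at substituted nitrogen path has a charge of -0.01 e on C2 at the transition state of the substituted carbon at substituted nitrogen path and a charge of -0.24 e on C8. The substituted carbon at terminal nitrogen path has a charge of -0.04 e on C2 at the transition state of the substituted carbon at terminal nitrogen path and a charge of -0.22 e on C8.

What of the two ring products? In the calculation, the reaction energy in electronic energy between the separate, relaxed molecules of the two sides at ωB97M-V/def2-TZVP//B3LYP-D3(BJ)/def2-SVP in the gas phase on the substituted carbon at substituted nitrogen path, -75.0 kcal/mol, and that on the substituted carbon at terminal nitrogen path, -75.0 kcal/mol, are about the same.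

For a second look at the pair of barriers, the barrier in electronic energy above the separated molecules at B3LYP-D3(BJ)/def2-SVP in the gas phase on the substituted carbon at substituted nitrogen path, 14.3 kcal/mol, and that on the substituted carbon at terminal nitrogen path, 14.7 kcal/mol, are about the same.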